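`C/[N:1]=[C:5](N)/[C:4](N)=[CH:7]/C`

Four atoms carry every change in this step: N1, C5, C4 and C7, and at the saddle point they form a ring of four atoms. In the reactant `C/[N:1]=[C:5](N)/[C:4](N)=[CH:7]/C` they stand as an open chain. N1 is doubly bonded to C5, C5 is singly bonded to C4, and C4 is doubly bonded to C7. N1 and C7 each bear a methyl group, while C5 and C4 each bear an amino group.

What has to happen for the chain to close? In the product `C[N:1]1[C:5](N)=[C:4](N)[CH:7]1C` the two chain ends are joined. C7-N1 forms. C5-N1 drops to a single bond, C5-C4 rises to a double bond, and C4-C7 drops to a single bond. No bond breaks, and the substituents stay where they were.

How high is the climb to that saddle point? A convention is needed for any answer: barriers are counted from the minimum at the reactant end of the path; unless something else is named they are given in electronic energy, in the gas phase, at B3LYP-D3(BJ)/def2-SVP. The saddle point and the minima on both sides of it were optimised there, and every other level is a single point on those structures. At the geometry's own level the ring closure has a 50.2 kcal/mol barrier in electronic energy above the minimum at the reactant end of the path at B3LYP-D3(BJ)/def2-SVP in the gas phase. For the product end of the path the same treatment gives a reaction energy of 25.6 kcal/mol in electronic energy between the minima at the two ends of the path at B3LYP-D3(BJ)/def2-SVP in the gas phase.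

What does the first of the two other levels say about the same structures? Here the step shows a 52.2 kcal/mol barrier in electronic energy above the minimum at the reactant end of the path at M06-2X/def2-TZVP//B3LYP-D3(BJ)/def2-SVP in the gas phase. Set against the geometry's own level, in electronic energy in the gas phase, the change from B3LYP-D3(BJ)/def2-SVP to M06-2X/def2-TZVP//B3LYP-D3(BJ)/def2-SVP raises the barrier, counted from the minimum at the reactant end of the path, by 2.0 kcal/mol. The two minima are separated by a reaction energy of 23.9 kcal/mol in electronic energy between the minima at the two ends of the path at M06-2X/def2-TZVP//B3LYP-D3(BJ)/def2-SVP in the gas phase.

And the remaining level? Between the ends of the path it yields a reaction energy of 22.8 kcal/mol in electronic energy between the minima at the two ends of the path at ωB97M-V/def2-TZVP//B3LYP-D3(BJ)/def2-SVP in the gas phase. For the closure itself the calculation finds a 50.3 kcal/mol barrier in electronic energy above the minimum at the reactant end of the path at ωB97M-V/def2-TZVP//B3LYP-D3(BJ)/def2-SVP in the gas phase. As for the difference, in electronic energy in the gas phase, the change from B3LYP-D3(BJ)/def2-SVP to ωB97M-V/def2-TZVP//B3LYP-D3(BJ)/def2-SVP moves the barrier, counted from the minimum at the reactant end of the path, by 0.1 kcal/mol, which counts as about the same.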